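`COC(=O)[c:8]1c(=O)o[cH:7][cH:4][cH:9]1.C/[CH:6]=[CH:3]/C`

C8 of the pyrone ring carries a methyl ester group and is bonded to the lactone carbonyl carbon. C7 bears a hydrogen and is bonded to the ring oxygen, and C9 and C4 link it to C8. Each alkene carbon, C6 and C3, carries one methyl group and one hydrogen. The reaction as drawn is `COC(=O)[c:8]1c(=O)o[cH:7][cH:4][cH:9]1.C/[CH:6]=[CH:3]/C>>COC(=O)[C@@:8]12C(=O)O[C@@H:7]([CH:4]=[CH:9]1)[C@H:3](C)[C@H:6]2C`.

As drawn, from left to right, this step is a Diels-Alder reaction of a 2-pyrone with an alkene.

Which bonds change? C8-C6 and C7-C3 form. C9-C4 rises to a double bond, while C8-C9, C4-C7 and C6-C3 each drop to a single bond.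

What should such a step cost? The forecaster reasoned that the cost would come from twisting both partners toward each other and from giving up the delocalization of the ring. The forecaster judged the ring to be a diene short of electrons. The forecaster thought the two methyl groups of the alkene a weak push. Approach at C8 should be hard, with the ester group already there. The forecaster concluded that the barrier would stand clearly above that of a simple diene with a simple alkene, and that it would stop short of prohibitive.

And the energy of the adduct? The forecaster reasoned that two sigma bonds replacing two pi bonds should release a great deal. It expected the lost delocalization and the new lactone bridge to eat into that gain.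

How high is the barrier in the calculation? The level is ωB97M-V/def2-TZVP//B3LYP-D3(BJ)/def2-SVP in the gas phase and the energies are given in electronic energy, unless something else is named; a barrier is counted from the separated molecules. The calculation finds an 18.7 kcal/mol barrier in electronic energy above the separated molecules at ωB97M-V/def2-TZVP//B3LYP-D3(BJ)/def2-SVP in the gas phase. The blind forecast of 27.0 kcal/mol for the barrier in electronic energy above the separated molecules at ωB97M-V/def2-TZVP//B3LYP-D3(BJ)/def2-SVP in the gas phase lies 8.3 kcal/mol over the calculated value.

Does the starting point matter? The two partners also form a complex at the reactant end of the path, and above it stands a 24.8 kcal/mol barrier in electronic energy above the complex of the two partners at ωB97M-V/def2-TZVP//B3LYP-D3(BJ)/def2-SVP in the gas phase. Counted from the complex of the two partners the barrier in electronic energy at B3LYP-D3(BJ)/def2-SVP in the gas phase is 8.3 kcal/mol higher than counted from the separated molecules. Keep basis-set superposition in mind: with a double-zeta basis, partners that sit close use each other's basis functions, so the complex and the saddle point both come out a few kcal/mol too low relative to the separated molecules.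

Does the level matter? On the geometries optimised at B3LYP-D3(BJ)/def2-SVP, the saddle point's and those of the minima on both sides, the barrier in electronic energy above the separated molecules in the gas phase comes to 14.7 kcal/mol at B3LYP-D3(BJ)/def2-SVP, 15.2 kcal/mol at M06-2X/6-31G(d), 18.5 kcal/mol at M06-2X/def2-TZVP, 12.2 kcal/mol at PBE0-D3(BJ)/def2-SVP and 18.7 kcal/mol at ωB97M-V/def2-TZVP. Three comparisons start from the geometry's own level. In the first, going from B3LYP-D3(BJ)/def2-SVP to M06-2X/6-31G(d)//B3LYP-D3(BJ)/def2-SVP, in electronic energy in the gas phase, moves the barrier, counted from the separated molecules, by 0.5 kcal/mol, which counts as about the same. In the second, going from B3LYP-D3(BJ)/def2-SVP to M06-2X/def2-TZVP//B3LYP-D3(BJ)/def2-SVP, in electronic energy in the gas phase, raises the barrier, counted from the separated molecules, by 3.8 kcal/mol. In the third, going from B3LYP-D3(BJ)/def2-SVP to PBE0-D3(BJ)/def2-SVP//B3LYP-D3(BJ)/def2-SVP, in electronic energy in the gas phase, lowers the barrier, counted from the separated molecules, by 2.5 kcal/mol.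

Where does the step lead? The step closes with a reaction energy in electronic energy between the separate, relaxed molecules of the two sides at ωB97M-V/def2-TZVP//B3LYP-D3(BJ)/def2-SVP in the gas phase that comes to -32.0 kcal/mol. The blind forecast of -18.0 kcal/mol for the reaction energy in electronic energy between the separate, relaxed molecules of the two sides at ωB97M-V/def2-TZVP//B3LYP-D3(BJ)/def2-SVP in the gas phase lies 14.0 kcal/mol over the calculated value. The path has a reaction energy in electronic energy between the minima at the two ends of the path at ωB97M-V/def2-TZVP//B3LYP-D3(BJ)/def2-SVP in the gas phase that comes to -25.9 kcal/mol. Its minima show a reaction energy in electronic energy between the minima at the two ends of the path at B3LYP-D3(BJ)/def2-SVP in the gas phase that comes to -17.6 kcal/mol.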